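Take the bonds to be made and broken in `[CH:8]#[N+:9][NH-:7].C[C:4](c1ncco1)=[O:1]>>C[C@:4]1(c2ncco2)[NH:7][N:9]=[CH:8][O:1]1`. Two bonds form, C8-O1 and N7-C4, and neither exists in the starting materials.

Start with the three-atom reactant, `[CH:8]#[N+:9][NH-:7]`. It is a chain of C8, N9 and N7. C8 carries one hydrogen and a triple bond to N9, N9 bears the formal plus charge, and N7 carries one hydrogen and the formal minus charge. The two ends of that chain, C8 and N7, are the atoms that take on new partners. N9, in the middle, takes on none and keeps C8 and N7 as its neighbours.

The other reactant, `C[C:4](=[O:1])c1ncco1`, is a methyl ketone. Its carbonyl carbon C4 carries the methyl group and an oxazole ring, joined through the ring carbon that lies between the ring oxygen and the ring nitrogen. The carbonyl, C4 and O1, is the part of this molecule that reacts; the methyl group and the oxazole ring come through as drawn.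

Now match ends to ends. N7, with its minus charge, goes onto the carbonyl carbon C4, and C8 goes onto the carbonyl oxygen O1. So O1-C4 drops to a single bond, and C8-N9 drops to a double bond. No bond breaks outright. The product, `C[C@:4]1(c2ncco2)[NH:7][N:9]=[CH:8][O:1]1`, has a new ring of five atoms: C4, N7, N9, C8 and O1. Both formal charges are gone from it, N7 and C8 each keep their hydrogen, and C4 is now joined to four different groups. At the saddle point of this step the reacting atoms form a ring of five atoms.

No structure was relaxed in a solvent: each number there rests on single points at the gas-phase geometries and is set against the gas phase; energies are electronic, at B3LYP-D3(BJ)/def2-SVP, the barrier counted from the complex of the two partners; 0.5 kcal/mol or less counts as about the same. The calculation gives this step a barrier of 13.5 kcal/mol in the gas phase. In the conductor-like model acetonitrile raises the barrier by 0.7 kcal/mol and toluene raises it by 0.4 kcal/mol: the second counts as about the same as in the gas phase. In SMD acetonitrile raises the barrier by 0.4 kcal/mol and toluene raises it by 0.1 kcal/mol: both count as about the same as in the gas phase. The conductor-like model and SMD lie within 0.5 kcal/mol of each other in the barrier, for each solvent. Charges are IAO charges. The labelled atoms are C8, N9 and N7 of the three-atom reactant and C4 and O1 of the ketone carbonyl; at them C8-O1 and N7-C4 form, O1-C4 drops to a single bond and C8-N9 drops to a double bond. At the transition state the labelled atoms bear 0.36 e less charge, signs aside, than at the reactant end of the path. In every 100 steps computed alike whose labelled atoms bear over 0.10 e less charge, signs aside, at the transition state, acetonitrile in the conductor-like model lowers the barrier in 31, raises it in 34 and leaves it about the same in 35: this step belongs to the 34 with the higher barrier; in SMD acetonitrile leaves this step's barrier about the same.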